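In the case at hand, `c1cc(cc(c1Cl)C(F)(F)F)-n1c(=O)n2c(n[n:6]1)c(c(n2)C)C(=O)OCC.c1c([CH2:7][Br:2])ccc(c1)F>>c1(ccc(cc1C(F)(F)F)-n1[n+:6](nc2c(C(=O)OCC)c(C)nn2c1=O)[CH2:7]c1ccc(cc1)F)Cl.[Br-:2]`, the reacting nitrogen N6 stands in a ring of the substrate between two other ring nitrogens, and one of these neighbours carries a phenyl ring with a chlorine and a trifluoromethyl group. That same neighbour is bonded to the ring carbonyl, while the ester group and the methyl group sit on the other ring of the fused pair. The second reacting atom, C7, is the methylene carbon of the fluorobenzyl bromide, bonded to Br2 and to a phenyl ring with fluorine in the para position. In the products N6 carries C7 and a formal positive charge, and Br2 is a bromide anion: N6-C7 forms and C7-Br2 breaks. The drawing shows a displacement of halide from an alkyl halide by the ring nitrogen of a pyridine-type ring. How high is the barrier of this saddle point? Does that figure stay the same from one kind of energy to another, and from one zero of the count to another?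

For the energies below, counting starts at the separated molecules, in gas-phase electronic energy, where nothing else is named. The source of coordinates and energies is OrbMol v2 (a neural network potential). The bare electronic energy comes first: the computation shows a 38.1 kcal/mol barrier above the isolated molecules, in electronic energy. Free energy is the next kind available here. The treatment of low modes after Grimme gives each vibration an entropy between that of a harmonic oscillator and that of a free rotor, closer to the rotor the softer the vibration, while zero-point energy and enthalpy stay harmonic. In free energy (low modes after Grimme, 1 atm and 298 K), the barrier from the separated molecules lies 15.4 kcal/mol higher than in electronic energy. The step then carries a 53.5 kcal/mol barrier above the isolated molecules, in free energy. The path began from a single initial conformer.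

From where is the barrier counted? Two partners offer two zeros: the separate molecules and the minimum that they form in contact. Beside the figures above, the saddle point has a 48.7 kcal/mol barrier above the complex of the two partners, in electronic energy. Counting from the partners' complex instead of the isolated molecules adds 10.6 kcal/mol to the electronic barrier. The free-energy counterpart is a 49.7 kcal/mol barrier above the partners' complex, in free energy. The potential was built to copy ωB97M-V in def2-TZVPD.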